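Shared by all four paths: the same two molecules, `C/[CH:9]=[CH:5]/[CH:3]=[CH:2]/CO` and `N#C[CH:1]=[CH2:8]`. C9 carries the methyl group, C2 carries the hydroxymethyl group, C1 carries the cyano group, and C8 is the methylene end. Two new carbon-carbon bonds form in a single reaction step, and the reacting atoms form a ring of six atoms at the transition state. Whichever way the ends meet, C5-C3 rises to a double bond. C9-C5 drops to a single bond, C3-C2 drops to a single bond, and C1-C8 drops to a single bond.

The fork has two levels. One is which ends meet. On path 3 and path 4, C9-C1 forms and C2-C8 forms. On path 2 and path 1, C9-C8 forms and C2-C1 forms. The other level is the name of the approach: path 3 and path 1 are endo, path 4 and path 2 are exo. The products, in that same order of paths 3, 4, 2 and 1, are `C[C@@H]1C=C[C@H](CO)C[C@@H]1C#N`, `C[C@H]1C=C[C@@H](CO)C[C@@H]1C#N`, `C[C@H]1C=C[C@@H](CO)[C@H](C#N)C1` and `C[C@H]1C=C[C@@H](CO)[C@@H](C#N)C1`.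

Open questions for each path: how long are the two forming bonds at the transition state, how far have they come, and how high is the barrier? Which pairing of ends and which name go with which barrier?

The bond orders are of Wiberg's kind, in the IAO basis, at B3LYP-D3(BJ)/def2-SVP.

Take path 3 now, with C9 meeting C1 and C2 meeting C8. In the optimised structure, C9-C1 at the transition state of path 3, 2.44 Å, is longer than C2-C8, 2.11 Å. As for progress, the two forming bonds have made 35% of their change in bond order on average at the transition state of path 3. Barriers are counted from the separated molecules; unless something else is named they are given in electronic energy, in the gas phase, at ωB97M-V/def2-TZVP//B3LYP-D3(BJ)/def2-SVP. The climb comes out as an 18.8 kcal/mol barrier in electronic energy above the separated molecules at ωB97M-V/def2-TZVP//B3LYP-D3(BJ)/def2-SVP in the gas phase on path 3.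

Path 4 makes the same two bonds and is exo. Here, C9-C1 at the transition state of path 4, 2.46 Å, is longer than C2-C8, 2.08 Å, and at the transition state of path 4, C9-C1 is less advanced than C2-C8. For the pair of bonds, the two forming bonds have made 37% of their change in bond order on average at the transition state of path 4. Next comes an 18.2 kcal/mol barrier in electronic energy above the separated molecules at ωB97M-V/def2-TZVP//B3LYP-D3(BJ)/def2-SVP in the gas phase on path 4. Set beside path 3, the barrier in electronic energy above the separated molecules at ωB97M-V/def2-TZVP//B3LYP-D3(BJ)/def2-SVP in the gas phase on path 3, 18.8 kcal/mol, and that on path 4, 18.2 kcal/mol, are about the same.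

Path 2 joins the other ends, C9 with C8 and C2 with C1, and is exo. Its structure has this pairing: C9-C8 at the transition state of path 2, 2.10 Å, is shorter than C2-C1, 2.43 Å. For progress, the two forming bonds have made 36% of their change in bond order on average at the transition state of path 2. The climb here is a 17.5 kcal/mol barrier in electronic energy above the separated molecules at ωB97M-V/def2-TZVP//B3LYP-D3(BJ)/def2-SVP in the gas phase on path 2. Beside path 4, the barrier in electronic energy above the separated molecules at ωB97M-V/def2-TZVP//B3LYP-D3(BJ)/def2-SVP in the gas phase on path 4, 18.2 kcal/mol, and that on path 2, 17.5 kcal/mol, are about the same.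

Path 1 joins those same ends and is endo. In this structure, C2-C1 at the transition state of path 1, 2.44 Å, is longer than C9-C8, 2.08 Å, and at the transition state of path 1, C2-C1 is less advanced than C9-C8. For the pair, the two forming bonds have made 37% of their change in bond order on average at the transition state of path 1. Path 1 has a 15.1 kcal/mol barrier in electronic energy above the separated molecules at ωB97M-V/def2-TZVP//B3LYP-D3(BJ)/def2-SVP in the gas phase on path 1.

Now the verdict on the pair that share their ends. Path 1 is favoured over path 2, of the paths computed: from path 2 to path 1 the barrier in electronic energy above the separated molecules at ωB97M-V/def2-TZVP//B3LYP-D3(BJ)/def2-SVP in the gas phase goes down by 2.4 kcal/mol, from 17.5 kcal/mol to 15.1 kcal/mol. Across the other pairing, from path 3 to path 1 the barrier in electronic energy above the separated molecules at ωB97M-V/def2-TZVP//B3LYP-D3(BJ)/def2-SVP in the gas phase goes down by 3.7 kcal/mol, from 18.8 kcal/mol to 15.1 kcal/mol. For the exo partner there, from path 4 to path 1 the barrier in electronic energy above the separated molecules at ωB97M-V/def2-TZVP//B3LYP-D3(BJ)/def2-SVP in the gas phase goes down by 3.1 kcal/mol, from 18.2 kcal/mol to 15.1 kcal/mol. Over all four, the barriers span a range of 3.7 kcal/mol between the lowest and the highest value of the barrier in electronic energy above the separated molecules at ωB97M-V/def2-TZVP//B3LYP-D3(BJ)/def2-SVP in the gas phase in the series.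

What sets the transition states apart? Where do they stand along the path? The transition state is early in all four paths. How even is the bond making? The calculation gives a synchronicity of 0.77 at the transition state of path 3 and a synchronicity of 0.76 at the transition state of path 4. For the other pairing of ends, it has a synchronicity of 0.77 at the transition state of path 2 and a synchronicity of 0.75 at the transition state of path 1.

And the products? Here, in rising order of the reaction energy in electronic energy between the separate, relaxed molecules of the two sides at ωB97M-V/def2-TZVP//B3LYP-D3(BJ)/def2-SVP in the gas phase: path 4, -47.4 kcal/mol, and path 2, -46.7 kcal/mol, and path 3, -46.5 kcal/mol, and path 1, -46.4 kcal/mol, about the same.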